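`F/[CH:11]=[CH:8]/[CH:4]=[CH2:5].O=C1C=C(Br)C(=O)[CH:10]=[CH:6]1`
`F/[CH:11]=[CH:8]/[CH:4]=[CH2:5].O=C1C=CC(=O)[CH:9]=[C:1]1Br`

Start with the two molecules as drawn, the diene `[CH2:5]=[CH:4]/[CH:8]=[CH:11]/F` and the quinone `O=C1C=CC(=O)C(Br)=C1`. On the diene, fluorine sits on the end carbon C11, and the other end, C5, is a methylene end. Between them stand C8 and C4. The quinone ring holds two carbonyl groups and two carbon-carbon double bonds. One double bond, C10-C6, has hydrogen on both carbons, and a carbonyl group stands next to each of them. The other, C9-C1, has bromine on C1 and hydrogen on C9, and it too lies between the carbonyl groups.

So where does the fork lie? Any path joins C5 and C11 to the two ends of one quinone double bond, and the reacting atoms form a ring of six atoms at the transition state. Two bonds form on each path. C4-C8 rises to a double bond, and C5-C4, C8-C11 and the reacting quinone double bond, C10-C6 or C9-C1, drop to single bonds. Which bonds form? On C10-C6, path 3 and path 4 form C5-C10 and C11-C6, and path 1 and path 2 form C5-C6 and C11-C10. On C9-C1, path 7 and path 8 form C5-C9 and C11-C1, and path 5 and path 6 form C5-C1 and C11-C9. Path 1, path 3, path 5 and path 7 are endo; path 2, path 4, path 6 and path 8 are exo. Written out with labels, path 3 is `F/[CH:11]=[CH:8]/[CH:4]=[CH2:5].O=C1C=C(Br)C(=O)[CH:10]=[CH:6]1>>O=C1C=C(Br)C(=O)[C@@H:10]2[CH2:5][CH:4]=[CH:8][C@H:11](F)[C@H:6]12`.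

What would you expect before any calculation? The forecaster expected that the four paths on C10-C6 would lie below the four on C9-C1. It reasoned that C1 would have to push its bromine aside on becoming a quaternary centre. It also reasoned that bromine would leave C9-C1 less electron-poor. Endo approaches were expected to sit below their exo partners. The forecaster expected that path 1 and path 3 would stay close. The forecaster judged that bonding C11 to C1 would be the worst combination, with two halogens on neighbouring centres. That should leave path 7 and path 8 at the top, with path 5 and path 6 below them.

For the energies, barriers are counted from the separated molecules; unless something else is named they are given in electronic energy, in the gas phase, at ωB97M-V/def2-TZVP//B3LYP-D3(BJ)/def2-SVP. The blind forecast that the barriers would rise in the order path 1, path 3, path 2, path 4, path 5, path 6, path 7 and path 8 does not hold: in rising order of the barrier in electronic energy above the separated molecules at ωB97M-V/def2-TZVP//B3LYP-D3(BJ)/def2-SVP in the gas phase: path 1, 13.2 kcal/mol, and path 3, 13.3 kcal/mol, and path 7, 13.8 kcal/mol, about the same; path 5, 15.2 kcal/mol; path 2, 16.5 kcal/mol, and path 4, 16.6 kcal/mol, and path 8, 17.0 kcal/mol, about the same; path 6, 18.3 kcal/mol.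

What about path 1 and path 3, both endo, both on C10-C6? The barrier in electronic energy above the separated molecules at ωB97M-V/def2-TZVP//B3LYP-D3(BJ)/def2-SVP in the gas phase of path 1 and that of path 3 lie 0.1 kcal/mol apart, which counts as about the same, and path 1 and path 3 lie too close to name a winner. Across on the bromine-bearing bond, the barrier in electronic energy above the separated molecules at ωB97M-V/def2-TZVP//B3LYP-D3(BJ)/def2-SVP in the gas phase of path 1 and that of path 7 lie 0.6 kcal/mol apart, which counts as about the same. Path 2 is the exo partner of path 1, and the barrier in electronic energy above the separated molecules at ωB97M-V/def2-TZVP//B3LYP-D3(BJ)/def2-SVP in the gas phase of path 2 lies 3.3 kcal/mol above that of path 1. The whole series spans a range of 5.1 kcal/mol between the lowest and the highest value of the barrier in electronic energy above the separated molecules at ωB97M-V/def2-TZVP//B3LYP-D3(BJ)/def2-SVP in the gas phase in the series.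

How far have the bonds come at these saddle points? By bond order is meant the Wiberg bond order in the IAO basis, by charge the IAO charge, at B3LYP-D3(BJ)/def2-SVP. The transition state is early in all eight paths. Take path 3: C5-C10 stands at 37% of its change in bond order at the transition state of path 3, and C11-C6 stands at 31% of its change in bond order. Now path 7: C5-C9 stands at 48% of its change in bond order at the transition state of path 7, and C11-C1 stands at 20% of its change in bond order. At the transition state of path 7, C5-C9 is further along than C11-C1. On the exo side, at the transition state of path 6, C11-C9 and C5-C1 are about equally far along.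

And the charges? At the bromine-bearing carbon, path 5 shows a charge of -0.10 e on C1 at the transition state of path 5, and path 7 shows a charge of -0.14 e on C1 at the transition state of path 7. At the fluorine-bearing end, path 3 shows a charge of 0.20 e on C11 at the transition state of path 3, and path 7 shows a charge of 0.20 e on C11 at the transition state of path 7.

What of the products? Path 1 comes to a reaction energy on path 1 of -45.5 kcal/mol in electronic energy between the separate, relaxed molecules of the two sides at ωB97M-V/def2-TZVP//B3LYP-D3(BJ)/def2-SVP in the gas phase. Path 7 comes to a reaction energy on path 7 of -44.6 kcal/mol in electronic energy between the separate, relaxed molecules of the two sides at ωB97M-V/def2-TZVP//B3LYP-D3(BJ)/def2-SVP in the gas phase.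

One last pair of barriers. Path 1 has a barrier of 6.2 kcal/mol in electronic energy above the separated molecules at B3LYP-D3(BJ)/def2-SVP in the gas phase on path 1. Path 3 has a barrier of 6.4 kcal/mol in electronic energy above the separated molecules at B3LYP-D3(BJ)/def2-SVP in the gas phase on path 3.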